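A: Read the reactant as drawn, `[H]/N=C(N)/[C:6](C)=[C:4](\[NH2:7])[CH3:5]`. C4 carries the amino nitrogen N7 and the methyl carbon C5, and it is double-bonded to C6. C6 bears a methyl group of its own and the amidine carbon.

B: And the same molecule with the labels of the other channel?

A: `[H]/[N:9]=[C:3](N)/[C:6](C)=[C:4](/C)N`. The amidine carbon is C3. It holds an amino group and the imine nitrogen N9. N9, C3, C6 and C4 make a chain of four atoms.

B: What does each channel do with that?

A: In channel 1 the methyl carbon changes its partner: C5-C4 breaks and C5-C6 forms. The product is `[H]/N=C(\N)[C:6](C)([C-:4]=[NH2+:7])[CH3:5]`, drawn with a negative formal charge on C4 and a positive one on N7. C4, C5 and C6 make the ring of three reacting atoms at the saddle point.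

B: And channel 2?

A: C4-N9 forms, a ring of four atoms closes, and no drawn bond breaks. C6-C4 drops to a single bond, C3-C6 rises to a double bond, and C3-N9 drops to a single bond. The product is `C[C:6]1=[C:3](N)[NH:9][C:4]1(C)N`.

B: What would one say from the structures alone?

A: The forecaster reasoned that an alkyl group shifts well only toward a cationic centre. It reasoned that the receiving carbon here should offer no such help. The forecaster expected a bridged transition state with charge separation and no gain in conjugation. For the ring closure the forecaster thought that a twisted four-membered transition state would be costly too. It reasoned that the amino group on C4 should help that carbon accept the nitrogen lone pair, and that no bond to carbon would have to break. The forecaster expected that channel 2 would have the lower barrier.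

B: How far have the bonds come at each saddle point? Define the measure.

A: Here by bond order is meant the Wiberg bond order in the IAO basis, at B3LYP-D3(BJ)/def2-SVP on the data set's geometries. For the methyl shift, C5-C4 stands at 52% of its change in bond order at the transition state of channel 1, and C5-C6 stands at 47% of its change in bond order.

B: Set side by side?

A: C5-C4 and C5-C6 are about equally far along at the transition state of channel 1. The calculation also gives a synchronicity of 0.96 at the transition state of channel 1, and the transition state of channel 1 is central.

B: The ring closure?

A: There C4-N9 stands at 36% of its change in bond order at the transition state of channel 2, and the transition state of channel 2 is early.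

B: Now the energies. What is the convention?

A: For what comes next, the level is B3LYP-D3/TZVP in the gas phase and the energies are given in electronic energy, unless something else is named; a barrier is counted from the reactant as the data set optimised it on its own. The energies are the RGD1 data set's own, at B3LYP-D3/TZVP; the set assigned each saddle point to its reaction with a trained classifier and reports no path followed from any of them at a DFT level; bond orders and charges are ours, at B3LYP-D3(BJ)/def2-SVP on the data set's geometries.

B: Which barrier is which?

A: On the two barriers: the blind forecast that channel 2 would have the lower barrier holds: the barrier in electronic energy at B3LYP-D3/TZVP in the gas phase (above the reactant as the data set optimised it on its own) on channel 1, 79.6 kcal/mol, is higher than that on channel 2, 43.4 kcal/mol.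

B: The gap?

A: The calculation finds that the barrier in electronic energy at B3LYP-D3/TZVP in the gas phase (above the reactant as the data set optimised it on its own) of channel 2 lies 36.2 kcal/mol below that of channel 1. On its size: the blind forecast of 20.0 kcal/mol for the gap by which channel 2 would lie below the other, both barriers taken in electronic energy at B3LYP-D3/TZVP in the gas phase (above the reactant as the data set optimised it on its own), came out 16.2 kcal/mol too small.

B: How do the product sides compare?

A: According to the calculation, the reaction energy in electronic energy at B3LYP-D3/TZVP in the gas phase (between the molecules of the two sides, each as the data set optimised it on its own) on channel 1, 37.0 kcal/mol, is higher than that on channel 2, 25.3 kcal/mol.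

B: And the verdict between the two channels?

A: By the calculated barriers, channel 2 is favoured over channel 1, of the channels that the data set holds from this reactant.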